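Take the bonds that have to be made and broken, atom label by atom label, and read them from the reaction as drawn: `C=C[C:4]#[N+:9][O-:3].C[C:2]1=[CH:8]C1>>C=C[C:4]1=[N:9][O:3][C@:2]2(C)C[C@H:8]12`. As drawn, from left to right, this step is a 1,3-dipolar cycloaddition of a nitrile oxide to an alkene. Two bonds have to be made, C4-C8 and O3-C2. What has to give way for them? C4-N9 drops from a triple bond to a double bond, and C8-C2 drops to a single bond. Now, what are you looking at on each side of the plus sign? The molecule on the left is the nitrile oxide, a chain of C4, N9 and O3, with a formal positive charge on N9 and a formal negative charge on O3. What sits on C4? A vinyl group. The molecule on the right is a cyclopropene, a three-membered carbon ring with its double bond between C2 and C8. What do those two carbons carry? C2 bears a methyl group, C8 bears one hydrogen, and both are joined to the third ring carbon, a methylene group. Which end goes where, then? As drawn, O3 goes to C2, the carbon with the methyl group, and C4 goes to C8, the carbon with the hydrogen. What is new in the product? You now have a five-membered ring of C4, N9, O3, C2 and C8, sharing C2-C8 with the three-membered ring, and the formal charges are gone.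

On geometries from B3LYP-D3(BJ)/def2-SVP throughout: electronic energies in the gas phase, with barriers from the separated molecules. 12.0 kcal/mol at M06-2X/def2-TZVP, 9.6 kcal/mol at ωB97M-V/def2-TZVP: this step's barrier moves by -2.4 kcal/mol between the two. Its class, 1,453 steps computed alike, has a median of -3.1 kcal/mol for that change, with eight of ten from -3.7 kcal/mol to -2.2 kcal/mol: this step lies inside that span. Add the class's median to a barrier at M06-2X/def2-TZVP: in eight of ten or more of these steps the sum lay within 0.9 kcal/mol of the barrier at ωB97M-V/def2-TZVP; on a next step of the class allow for as much. For this step too the sum came within the allowance: 8.9 kcal/mol, 0.7 kcal/mol from its barrier at ωB97M-V/def2-TZVP.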